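In `Cc1ccc([C@@H:8]([F:9])[CH2:3][SiH3:2])cc1>>Cc1ccc([CH:8]=[CH2:3])cc1.[F:9][SiH3:2]`, Si2-F9 has to be made, and Si2-C3 and C8-F9 have to be broken. As drawn, from left to right, this step is a four-centre beta-elimination of a 2-substituted ethylsilane. On the left stands one molecule, `Cc1ccc([C@@H:8]([F:9])[CH2:3][SiH3:2])cc1`: a benzene ring bearing a two-carbon chain, with a methyl group para to that chain. C8 is the chain carbon attached to the ring, and it carries the fluorine F9. C3 is the end carbon of the chain, a methylene, and it carries the silyl group, whose silicon Si2 has three hydrogens. The fluorine and the silicon stand on neighbouring carbons, joined through C3-C8. C8 is a stereocentre as drawn, with its configuration marked. On the right stand two molecules. One is `[CH2:3]=[CH:8]c1ccc(C)cc1`, para-methylstyrene, in which C3-C8 rises to a double bond, with C3 and C8 as its two alkene carbons and no stereocentre left at C8. The other is `[F:9][SiH3:2]`, fluorosilane, which holds Si2 and F9 through the new bond. A reaction energy here is the product side's energy less the reactant side's, taken between the separate, relaxed molecules of the two sides; geometries, harmonic frequencies and energies are all computed at B3LYP-D3(BJ)/def2-SVP in the gas phase; the class is one in which one molecule becomes two. For this step the calculation gives a reaction energy of -9.4 kcal/mol in electronic energy and of -11.5 kcal/mol with zero-point energy: its correction is -2.1 kcal/mol. The correction is a change in zero-point energy, the energy that every vibration keeps even at absolute zero: one molecule ends as two, so some vibrations have turned into free motion, and the product side holds less zero-point energy. Class aside, over 8,144 computed steps in which one molecule becomes two, none larger than 24 non-hydrogen atoms, the median correction is -3.8 kcal/mol, four in five from -5.0 kcal/mol to -2.4 kcal/mol; where no class is known, take 3.8 kcal/mol off the electronic reaction energy and keep a margin of 1.4 kcal/mol. Narrowed to this class (158 counted steps) the median correction is -2.2 kcal/mol and four in five fall between -3.1 kcal/mol and -1.8 kcal/mol; this step's own correction lies inside that range. The class's rule gives a further step's reaction energy with zero-point energy as its electronic reaction energy less 2.2 kcal/mol, give or take 0.9 kcal/mol, that range's farthest reach from its median; what the margin covers is the correction's spread, not the error of a reaction energy. For this step the coarser estimate is -13.2 kcal/mol, the computed value -11.5 kcal/mol: 1.7 kcal/mol away, outside the coarser rule's margin of 1.4 kcal/mol. Worked with the class's median, -9.4 kcal/mol less 2.2 kcal/mol comes to -11.6 kcal/mol, 0.1 kcal/mol from the computed -11.5 kcal/mol, inside the class's margin of 0.9 kcal/mol; the nearer estimate is the class's.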